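In the drawn reactant `[C-:8]#[N+:2][CH2:9]CN(C)C(C)=O`, the isocyano group sits on the methylene carbon C9. N2 carries the positive formal charge, and C8 carries the negative one as the terminal atom. The neighbouring carbon is a second methylene, bonded to the amide nitrogen, which also bears a methyl group and an acetyl group. In the product `CC(=O)N(C)C[CH2:9][C:8]#[N:2]`, C9 is bonded to C8, and N2 is the terminal atom of a cyano group. C9-C8 forms and C9-N2 breaks. As drawn, from left to right, this step is a rearrangement of an isocyanide to a nitrile.

What has to be known before any energy is trusted? The origin of the structures comes first. The saddle point and the minima on both sides were optimised at B3LYP-D3(BJ)/def2-SVP in the gas phase, and every other level is a single point on those geometries. Two questions stay open. How high is the barrier for this step, and how far does the number differ from level to level?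

What follows is electronic energy at B3LYP-D3(BJ)/def2-SVP in the gas phase wherever nothing else is named, with each barrier counted from the reactant at its lowest located minimum.

The dispersion term is the first thing to check: at B3LYP-D3(BJ)/def2-SVP, in electronic energy, the D3(BJ) dispersion term moves the barrier, counted from the reactant at its lowest located minimum, by 0.2 kcal/mol, which counts as about the same. Is the barrier the same at the other levels? Set against B3LYP-D3(BJ)/def2-SVP, M06-2X/6-311+G(d,p)//B3LYP-D3(BJ)/def2-SVP lowers the barrier, counted from the reactant at its lowest located minimum, by 4.7 kcal/mol, both in electronic energy in the gas phase. The next single point needs its own check: set against B3LYP-D3(BJ)/def2-SVP, ωB97X-D/6-311+G(d,p)//B3LYP-D3(BJ)/def2-SVP lowers the barrier, counted from the reactant at its lowest located minimum, by 3.3 kcal/mol, both in electronic energy in the gas phase. The last single point remains to be asked about: set against B3LYP-D3(BJ)/def2-SVP, ωB97M-V/def2-TZVP//B3LYP-D3(BJ)/def2-SVP lowers the barrier, counted from the reactant at its lowest located minimum, by 5.7 kcal/mol, both in electronic energy in the gas phase.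

A shift leaves the height open, so the barriers themselves come next. The calculation puts the starting value at a barrier of 43.2 kcal/mol in electronic energy above the reactant at its lowest located minimum at B3LYP-D3(BJ)/def2-SVP in the gas phase. Beside it stands a barrier of 43.4 kcal/mol in electronic energy above the reactant at its lowest located minimum at B3LYP/def2-SVP//B3LYP-D3(BJ)/def2-SVP in the gas phase. Next comes a barrier of 38.5 kcal/mol in electronic energy above the reactant at its lowest located minimum at M06-2X/6-311+G(d,p)//B3LYP-D3(BJ)/def2-SVP in the gas phase. After that comes a barrier of 40.0 kcal/mol in electronic energy above the reactant at its lowest located minimum at ωB97X-D/6-311+G(d,p)//B3LYP-D3(BJ)/def2-SVP in the gas phase. The last figure for the saddle point is a barrier of 37.6 kcal/mol in electronic energy above the reactant at its lowest located minimum at ωB97M-V/def2-TZVP//B3LYP-D3(BJ)/def2-SVP in the gas phase.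

What remains to be asked is how the two sides of the step lie against each other. The calculation finds a -20.2 kcal/mol reaction energy in electronic energy between the separate, relaxed molecules of the two sides at B3LYP-D3(BJ)/def2-SVP in the gas phase. Beside it stands a -20.6 kcal/mol reaction energy in electronic energy between the separate, relaxed molecules of the two sides at B3LYP/def2-SVP//B3LYP-D3(BJ)/def2-SVP in the gas phase. Next comes a -20.5 kcal/mol reaction energy in electronic energy between the separate, relaxed molecules of the two sides at M06-2X/6-311+G(d,p)//B3LYP-D3(BJ)/def2-SVP in the gas phase. After that comes a -21.5 kcal/mol reaction energy in electronic energy between the separate, relaxed molecules of the two sides at ωB97X-D/6-311+G(d,p)//B3LYP-D3(BJ)/def2-SVP in the gas phase. The last figure is a -20.7 kcal/mol reaction energy in electronic energy between the separate, relaxed molecules of the two sides at ωB97M-V/def2-TZVP//B3LYP-D3(BJ)/def2-SVP in the gas phase.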